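`C[O:3][CH2:7][C:4](C)(N)[CH3:6]`

The ring in which the bonds change has four atoms: C7, C6, C4 and O3. The reaction as drawn is `C[O:3][CH2:7][C:4](C)(N)[CH3:6]>>C[O:3][C:4](C)(N)[CH2:7][CH3:6]`. On the left the methylene carbon C7 carries the methoxy oxygen O3, and C4 carries the amino group, the methyl carbon C6 and a second methyl group. On the right O3 stands on C4 and C6 stands on C7, and C7 with C6 is now an ethyl group on C4. C4 and C7 are bonded to each other on both sides of the arrow, and O3 keeps its own methyl group. Two bonds form, C7-C6 and C4-O3, and two bonds break, C4-C6 and C7-O3. The drawing names these four bonds and stops there: the heights along the path and the sequence of the changes are for the calculation to give.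

Unless something else is named, an energy here is an electronic energy at B3LYP-D3(BJ)/def2-SVP in the gas phase, and a barrier is counted from the minimum at the reactant end of the path. The bond orders are of Wiberg's kind, in the IAO basis and the charges are IAO charges. The atoms to watch along the path are C6 and O3, the two that change partners. At 23% of the stretch of the path in which the bonds change the electronic energy at B3LYP-D3(BJ)/def2-SVP in the gas phase is 74.4 kcal/mol above the minimum at the reactant end of the path, with C7-C6 at 2.21 Å (bond order 0.19), C4-O3 at 2.46 Å (0.04), C4-C6 at 2.15 Å (0.52), C7-O3 at 1.78 Å (0.62).

Where does the transition state lie? The transition state lies at 35% of the stretch of the path in which the bonds change. And how do the four bonds of the ring stand at that place? At 35% of the stretch of the path in which the bonds change the electronic energy at B3LYP-D3(BJ)/def2-SVP in the gas phase is 85.0 kcal/mol above the minimum at the reactant end of the path, with C7-C6 at 2.04 Å (bond order 0.45), C4-O3 at 2.42 Å (0.08), C4-C6 at 2.24 Å (0.26), C7-O3 at 1.96 Å (0.33). How high is the climb to it? The calculation gives an 85.0 kcal/mol barrier in electronic energy above the minimum at the reactant end of the path at B3LYP-D3(BJ)/def2-SVP in the gas phase, with an 88.6 kcal/mol barrier in electronic energy above the minimum at the reactant end of the path at ωB97M-V/def2-TZVP//B3LYP-D3(BJ)/def2-SVP in the gas phase beside it. And how far have the four bonds come by that point? The four forming and breaking bonds have made 48% of their change in bond order at the transition state, on average: by that measure (under 40% early, over 60% late) it is central; where it lies on the way, in per cent of the stretch, is another measure. Which of the two new bonds has come further at the transition state? At the transition state, C7-C6 is further along than C4-O3.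

The path runs in one stage. Do the four bonds change together or one after the other? Along the path C4-O3 lags behind C4-C6, and along the path C4-O3 lags behind C7-O3. Along the path C7-C6 changes before C4-O3. At what place in the stretch is each new bond half changed? C7-C6 is half changed at 38% of the stretch of the path in which the bonds change, and C4-O3 is half changed at 71% of that stretch. And each of the two breaking bonds? C4-C6 is half changed at 25% of that stretch, and C7-O3 is half changed at 28% of that stretch.

The bond to read at the next point is C4-O3, the new bond from the methoxy oxygen to C4. At 99% of the stretch of the path in which the bonds change the electronic energy at B3LYP-D3(BJ)/def2-SVP in the gas phase is 12.6 kcal/mol above the minimum at the reactant end of the path, with C7-C6 at 1.52 Å (bond order 1.02), C4-O3 at 1.74 Å (0.71), C4-C6 at 2.57 Å (0.00), C7-O3 at 2.39 Å (0.01). The point at 99% of that stretch is not the path's end: its energy stands 19.2 kcal/mol above the minimum at the product end of the path. For the whole step the calculation finds a -6.6 kcal/mol reaction energy in electronic energy between the minima at the two ends of the path at B3LYP-D3(BJ)/def2-SVP in the gas phase.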